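In `C/[N:4]=[N+:3](\C)[N-:6]C(=O)C(F)(F)F.C1C[CH:8]=[CH:2]O1>>C[N:4]1[N:3](C)[N:6](C(=O)C(F)(F)F)[C@H:2]2OCC[C@@H:8]12` the bonds that have to be made are N4-C8 and N6-C2, and no bond has to be broken outright: N4-N3 drops to a single bond, and C8-C2 drops to a single bond. The step drawn here, read from left to right, is a 1,3-dipolar cycloaddition of an azimine to an alkene. The azimine `C/[N:4]=[N+:3](\C)[N-:6]C(=O)C(F)(F)F` is an open chain of three nitrogen atoms with N3 in the middle. N3 carries the formal positive charge and a methyl group. N4, joined to N3 by the double bond, carries a second methyl group and no formal charge. N6, joined to N3 by a single bond, carries the formal negative charge and a trifluoroacetyl group. The two ends of the chain, N4 and N6, are the atoms that take up new bonds. The alkene `C1C[CH:8]=[CH:2]O1` is a five-membered ring of four carbon atoms and one oxygen atom, with C8-C2 as its double bond. C2 is bonded directly to the ring oxygen and carries one hydrogen. C8 carries one hydrogen and is bonded to a methylene group of the ring. The transition state of this step is exo. The product `C[N:4]1[N:3](C)[N:6](C(=O)C(F)(F)F)[C@H:2]2OCC[C@@H:8]12` holds a new five-membered ring of N4, N3, N6, C2 and C8, fused to the oxygen ring along C8-C2, and it carries no formal charges. N4 now bears its methyl group, N3 and C8; N6 bears its trifluoroacetyl group, N3 and C2. C2 and C8 are drawn as stereocentres. The geometries come from B3LYP-D3(BJ)/def2-SVP; the barriers, electronic energies in the gas phase, count from the complex of the two partners. Counted from the separated molecules this step's barrier at B3LYP-D3(BJ)/def2-SVP is negative, -0.7 kcal/mol: the two first bind to a complex 11.7 kcal/mol below them, and the saddle point still lies below where they started; so the barriers here count from that complex. One caution: in a basis of this size each partner borrows the other's basis functions once the two are close, which lowers the complex and the transition state by a few kcal/mol against the separated molecules (basis-set superposition). At B3LYP-D3(BJ)/def2-SVP this step's barrier is 11.0 kcal/mol, at ωB97M-V/def2-TZVP 17.0 kcal/mol: a move by +6.0 kcal/mol. In its class, 186 steps computed alike, the same change comes to +4.7 kcal/mol in the median and to between +2.8 kcal/mol and +6.3 kcal/mol in eight of ten: this step lies inside that span. Add the class's median to a barrier at B3LYP-D3(BJ)/def2-SVP: in eight of ten or more of these steps the sum lay within 1.9 kcal/mol of the barrier at ωB97M-V/def2-TZVP; on a next step of the class allow for as much. This step's own sum, 15.7 kcal/mol, misses its barrier at ωB97M-V/def2-TZVP by 1.3 kcal/mol: within the allowance; with nothing added the two barriers lie 6.0 kcal/mol apart; this step is one of the 186 steps counted.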